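What did the forecaster think on seeing `[H]/[N:5]=[CH:6]/[C@H](C)O[CH:7]=O` beside `C[C@@H]1O[C:7](=O)[NH:5][CH2:6]1`? The forecaster pictured a ring closure and a hydrogen shift happening in one event. It reasoned that the imine nitrogen would attack the formyl carbon while the formyl hydrogen would leave as a hydride for the imine carbon.

What can be read off the drawn structures themselves? In the reactant H7 sits on C7, the carbon of the formate group, and N5 is double-bonded to C6. In the product a five-membered ring holds N5, C6 and C7. The bond N5-C7 forms, C7-H7 breaks, and C6-H7 forms. The double bond C6-N5 drops to a single bond. The reacting atoms H7, C7, N5 and C6 make up a ring of four atoms at the transition state.

How high did the forecaster expect the barrier to be? The forecaster argued that a hydrogen bridging two carbons on either side of the nitrogen would be geometrically awkward. It reasoned that both bonds to that hydrogen would be bent away from their usual directions. The forecaster thought that the formyl carbon should be a poor source of hydride and that its carbonyl conjugation would be lost. With nothing catalytic at hand, a high barrier was expected.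

Where did the forecaster expect the hydrogen to stand? The forecaster assumed that a hydride moving between two carbons would sit roughly between them, with both bonds stretched. It reasoned that the ring closure should be advanced before the hydrogen could reach C6, and that a release of energy would pull the hydrogen shift toward the reactant side. The breaking bond was therefore expected to be a little shorter than the forming one. The forecaster judged that the advanced closure and the less advanced shift would balance out to a central transition state.

What does the saddle point look like in the calculation? Its geometry has C7-H7 at 1.39 Å and C6-H7 at 1.75 Å and N5-C7 at 1.60 Å at the transition state. For reference, the calculation gives a C7-H7 distance of 1.10 Å in the reactant as the data set optimised it. On the other side it gives a C6-H7 distance of 1.10 Å in the product as the data set optimised it and an N5-C7 distance of 1.39 Å.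

How far has each bond changed there? A word on terms: by bond order is meant the Wiberg bond order in the IAO basis, by charge the IAO charge, at B3LYP-D3(BJ)/def2-SVP on the data set's geometries. The calculation gives a C7-H7 bond order of 0.49 at the transition state, a C6-H7 bond order of 0.28 and an N5-C7 bond order of 0.74. As shares of the whole change: N5-C7 has made 65% of its change in bond order, and C7-H7 has made 45% of its change in bond order. For the third bond, C6-H7 has made 29% of its change in bond order. Over the set, on average the three forming and breaking bonds stand at 46% of their change in bond order. The calculation also finds a C6-N5 bond order of 1.30.

What does the hydrogen carry? The calculation gives H7 with a charge of 0.09 e in the reactant as the data set optimised it. At the saddle point it gives H7 with a charge of -0.07 e at the transition state.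

How high is the barrier? On the energies: what follows is electronic energy at B97-D3/def2-mSVP in the gas phase wherever nothing else is named, with each barrier counted from the reactant as the data set optimised it. Bond orders, charges and any energy named at B3LYP-D3(BJ)/def2-SVP are ours, on the geometries of the data set of Grambow, Pattanaik and Green; the energies at B97-D3/def2-mSVP are that set's own; it checked that the motion of the imaginary mode fits the bonds that change, and it reports no path followed down from the saddle point. The data set lists this step in the opposite direction: the side told here as the reactant is the one that it lists as the product, and the barrier told here is counted from the data set's own energies of the saddle point and of that side. The calculation gives a barrier of 65.9 kcal/mol in electronic energy at B97-D3/def2-mSVP in the gas phase (above the reactant as the data set optimised it). For the step as a whole it gives a reaction energy of -29.4 kcal/mol in electronic energy at B97-D3/def2-mSVP in the gas phase (between the two sides as the data set optimised them). For the way back it gives a reverse barrier in electronic energy at B97-D3/def2-mSVP in the gas phase (above the product as the data set optimised it) that comes to 95.3 kcal/mol.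

What became of each item? On the barrier: the blind forecast of 39.0 kcal/mol for the barrier in electronic energy at B97-D3/def2-mSVP in the gas phase (above the reactant as the data set optimised it) was 26.9 kcal/mol too low. On the breaking bond: the blind forecast of 1.32 Å for C7-H7 at the transition state was 0.07 Å too short, which counts as a hit. On the forming bond to hydrogen: the forecast of 1.45 Å for C6-H7 was 0.30 Å too short. On the position of the saddle point: the blind forecast that the transition state would be central holds: this is a central transition state.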